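How does this ring give off dihydrogen, which bonds change, and what do I allow for on its barrier?

Start with the groups on and next to the reacting atoms in the reaction as drawn, `C[C:8]1=[CH:10][CH2:4][C:9](c2cc(F)cc(F)c2)=[CH:5][CH2:1]1>>C[c:8]1[cH:10][cH:4][c:9](-c2cc(F)cc(F)c2)[cH:5][cH:1]1.[H][H]`. The step drawn here, read from left to right, is a loss of dihydrogen from a cyclohexa-1,4-diene to an arene.

The reactant is a six-membered carbon ring with two double bonds, C10-C8 and C5-C9. Two of its ring atoms, C4 and C1, are methylene carbons. Each carries two hydrogens, and one of each pair is named here after its carbon: H4 on C4 and H1 on C1. Neither methylene carbon carries any group other than hydrogen. The substituents sit on the alkene carbons beside them. C8, bonded to C1, carries a methyl group. C9, bonded to C4, carries a phenyl ring with fluorine at both of its meta positions. C10 and C5 each carry one hydrogen. The two methylene carbons lie across the ring from one another, joined through C10 and C8 on one side and through C9 and C5 on the other.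

Now the bonds. Two bonds break, C4-H4 and C1-H1, and one new bond forms, H4-H1. C4-C10, C4-C9, C8-C1 and C1-C5 are single as drawn in the diene, and each gains double-bond character. C10-C8 and C5-C9 are double as drawn, and each drops in bond order. What is new in `C[c:8]1[cH:10][cH:4][c:9](-c2cc(F)cc(F)c2)[cH:5][cH:1]1` is a benzene ring, in which C4 and C1 each bear one hydrogen; the other product is dihydrogen, `[H][H]`.

Geometries from B3LYP-D3(BJ)/def2-SVP; on them electronic energies in the gas phase, barriers from the reactant at its lowest located minimum. At B3LYP/def2-SVP this step's barrier is 48.8 kcal/mol, at B3LYP-D3(BJ)/def2-SVP 46.5 kcal/mol: a move by -2.3 kcal/mol. For that change the class's median is -2.3 kcal/mol over 73 steps computed alike; eight of ten lie between -2.5 kcal/mol and -1.8 kcal/mol; this step lies inside that span. For a next step of this class computed alike: add the class's median to the barrier at B3LYP/def2-SVP and allow for 0.5 kcal/mol: so near the sum came to the barrier at B3LYP-D3(BJ)/def2-SVP in eight of ten or more of these steps. On this step itself 48.8 kcal/mol with the median added gives 46.5 kcal/mol, 0.0 kcal/mol from the 46.5 kcal/mol at B3LYP-D3(BJ)/def2-SVP: within that allowance.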